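Bonds first, reading off `C[C:2](/[CH:9]=[C:6](/C1CCC1)[CH:1]=[CH2:7])=[C:8]=O>>C[C:2]1=[CH:9][C:6](C2CCC2)=[CH:1][CH2:7][C:8]1=O`: C8-C7 has to form, and the drawing shows no bond breaking. The rest is a shift of double bonds. C2-C9 rises to a double bond, and so does C6-C1. C8-C2 drops to a single bond, as do C9-C6 and C1-C7.

The step drawn here, read from left to right, is a six-electron ring closure of a dienylketene to a cyclohexa-2,4-dienone.

What sits on the reacting atoms? C8 is the ketene carbon, bonded to the oxygen, and it ends up as the ketone carbon. C2 carries a methyl group and C6 a cyclobutyl group. C9 and C1 each hold one hydrogen, and C7 is a methylene end. The product, `CC1=CC(C2CCC2)=CCC1=O`, has a six-membered ring.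

Open questions for later me. How far has C8-C7 closed at the transition state? Do the double-bond shifts keep pace with it? What happens to the charges on the two ends of the new bond? Where between reactant and product does the transition state lie? How high is it, and where does the step end?

By bond order is meant the Wiberg bond order in the IAO basis, by charge the IAO charge, at B3LYP-D3(BJ)/def2-SVP.

The closing bond comes in with C8-C7 measuring 2.23 Å at the transition state, and the path ends with C8-C7 measuring 1.52 Å at the product end of the path. In bond order the calculation has C8-C7 with a bond order of 0.26 at the transition state; C8-C7 has covered 26% of the way to its product bond order. For the pair that ends up double, the optimised structure shows C2-C9 with a bond order of 1.25 and C6-C1 with a bond order of 1.22. The three that end up single stand at C8-C2 with a bond order of 1.45, C9-C6 with a bond order of 1.54 and C1-C7 with a bond order of 1.63.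

Now the two ends of the new bond. The path opens with a charge of 0.43 e on C8 at the reactant end of the path and a charge of -0.28 e on C7. Then come a charge of 0.38 e on C8 at the transition state and a charge of -0.32 e on C7.

As for its place on the path, the transition state is early, and the path runs in one stage.

Energies last. Barriers are counted from the reactant at its lowest located minimum; unless something else is named they are given in electronic energy, in the gas phase, at ωB97M-V/def2-TZVP//B3LYP-D3(BJ)/def2-SVP. Getting to the transition state takes a barrier of 12.9 kcal/mol in electronic energy above the reactant at its lowest located minimum at ωB97M-V/def2-TZVP//B3LYP-D3(BJ)/def2-SVP in the gas phase. The step closes with a reaction energy of -32.1 kcal/mol in electronic energy between the separate, relaxed molecules of the two sides at ωB97M-V/def2-TZVP//B3LYP-D3(BJ)/def2-SVP in the gas phase.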